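Start with what the forecaster could see, and what it could not. It had the two drawn structures, `[CH2:1]=[C:2](OC)[O:3][CH2:9][C:7](=[CH2:8])C1CC1` and `C=C(CCC(=O)OC)C1CC1`, the list of bonds that change, and the word that the six reacting atoms form a ring of the boat shape at the transition state. It had no energy, no length and no bond order from the calculation.

Read the drawing yourself. C1 is a methylene end, doubly bonded to C2. C2 carries a methoxy group and O3. O3 is tied to C9, C9 to C7, and C7 bears a cyclopropyl ring and the methylene end C8. What has to happen? C1-C8 forms and O3-C9 breaks. C2-O3 rises to a double bond, and so C2 ends up as the carbon of an ester group. C9-C7 rises to a double bond as well. C1-C2 drops to a single bond. C7-C8 drops to a single bond.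

How did the forecaster get to a barrier? The forecaster reasoned that the methoxy group on C2 would push electron density toward C1 and would stabilise the developing carbonyl group, so that the climb should be easier than in a plain allyl vinyl ether. The forecaster thought that the cyclopropyl ring on C7 would donate a small further lowering to an allyl unit with partial positive charge. Against that, it reasoned that the boat should cost something over the chair alternative. The guessed barrier was a typical chair value with that penalty added.

And the geometry? The forecaster expected a strongly exothermic step, since a carbonyl double bond would replace a carbon-carbon double bond. The forecaster pictured the breaking bond as stretched and the forming bond as still open, with the boat expected to be somewhat dissociative. Its committed guess for the position of the transition state was central.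

Now to the calculation, and geometry comes before energy. The optimised saddle point, marked by a single imaginary frequency of 456i cm-1, has C1-C8 at 2.54 Å at the transition state. The forecast of 2.25 Å for C1-C8 came out 0.29 Å too short. For scale, the finished bond is C1-C8 at 1.53 Å at the product end of the path. What about the other bond? It starts as O3-C9 at 1.42 Å at the reactant end of the path, and the saddle point shows O3-C9 at 1.87 Å at the transition state. On this length, the forecast of 1.95 Å for O3-C9 came out 0.08 Å too long, which counts as a hit.

How high is the climb? One convention is needed here: the level is M06-2X/def2-TZVP//B3LYP-D3(BJ)/def2-SVP in the gas phase and the energies are given in electronic energy, unless something else is named; a barrier is counted from the minimum at the reactant end of the path. The calculation finds a 28.5 kcal/mol barrier in electronic energy above the minimum at the reactant end of the path at M06-2X/def2-TZVP//B3LYP-D3(BJ)/def2-SVP in the gas phase. The blind forecast of 27.0 kcal/mol for the barrier in electronic energy above the minimum at the reactant end of the path at M06-2X/def2-TZVP//B3LYP-D3(BJ)/def2-SVP in the gas phase came out 1.5 kcal/mol too low, which counts as a hit. Beyond the saddle point lies the product, with a reaction energy in electronic energy between the minima at the two ends of the path at M06-2X/def2-TZVP//B3LYP-D3(BJ)/def2-SVP in the gas phase that comes to -34.6 kcal/mol.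

How far have the bonds come at the top? A word on the measure: the charges are IAO charges and the bond orders are of Wiberg's kind, in the IAO basis, at B3LYP-D3(BJ)/def2-SVP. At the saddle point, C1-C8 has covered 24% of the way to its product bond order at the transition state, while O3-C9 has covered 49% of the way to its product bond order. You can also ask for both at once: the two forming and breaking bonds have made 37% of their change in bond order on average. As to where the saddle point lies on the path, the blind forecast that the transition state would be central does not hold: the transition state is early.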